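How far along its path does the saddle point of this step lie, and does this step go with the others of its class?

Let us take it slowly and begin with the drawing itself: `C[C@@H:9]1[CH:6]=[C:5](c2ncco2)[CH2:4][S:2]1(=O)=O>>C/[CH:9]=[CH:6]/[C:5](c1ncco1)=[CH2:4].O=[S:2]=O`. On the left stands a single molecule, a ring of five members made of sulfur S2 and the four carbons C4, C5, C6 and C9. S2 carries two oxygens, each doubly bonded, and it is joined to C4 and to C9. C9 bears a methyl group and one hydrogen, and it is drawn as a stereocentre. C4 is a plain methylene with two hydrogens and no further group. C6 bears one hydrogen and shares the ring double bond with C5. C5 carries the other substituent of the ring: an oxazole ring, joined through the carbon that lies between its nitrogen and its oxygen. Of the two carbons on sulfur, then, C9 bears a methyl group and C4 bears none, while the oxazole ring sits on C5, the neighbour of both C4 and C6. On the right stand two molecules: an open-chain diene, with the methyl group on C9, the oxazole ring on C5 and C4 as a terminal methylene, and sulfur dioxide, which holds S2 and its two oxygens.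

As drawn, from left to right, this step is a cheletropic loss of sulfur dioxide from a 3-sulfolene to a diene.

Now the bonds, one at a time. C9-S2 breaks. C4-S2 breaks. Those are the two ring bonds to sulfur, so the ring opens and S2 leaves with its two oxygens. No two atoms that stand apart on the left end up bonded on the right. The other changes lie in the carbon chain C9, C6, C5, C4. C9-C6 rises to a double bond. C5-C4 rises to a double bond. C6-C5 drops to a single bond. The left side thus has one double bond in the middle of that chain, and the right side has one at each end of it. The methyl group and the oxazole ring stay on their carbons, and no bond of either group is among those that change.

At B3LYP-D3(BJ)/def2-SVP in the gas phase: electronic energies, counted from the minimum at the reactant end of the path; a bond's progress is the share made of its change in Wiberg bond order between the path's two ends.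

18.4 kcal/mol up to the saddle point, +2.2 kcal/mol from end to end of the path.

The saddle point in numbers: C9-S2 2.48 Å (bond order 0.26) and C4-S2 2.12 Å (bond order 0.47).

On the mean the two breaking bonds have come 52% of their way at the saddle point; the 408 steps of its class computed alike show a median of 54%, eight of ten between 50% and 58%: this step lies inside that span.

Of these steps the half with a reaction energy of +1.1 kcal/mol or under has its saddle points at a median of 54%, the other half at 55%: in this class the two halves do not part clearly; this step is of the half with the higher reaction energies.

Three classes computed alike, in the order of their median reaction energies, each with that median and with the median of how far the bonds have come at its saddle points: 57 steps of the kind a 1,3-dipolar cycloaddition of an azomethine imine to an alkyne: -58.7 kcal/mol, 24%; 2,117 steps of the kind a Claisen-type [3,3]-sigmatropic rearrangement of an allyl vinyl or allyl aryl ether, sulfide or amine: -16.3 kcal/mol, 44%; this step's own class, 408 steps: +1.1 kcal/mol, 54%. With the geometries unchanged, a better level, ωB97M-V/def2-TZVP, gives this step a barrier of 32.0 kcal/mol and a reaction energy of +14.0 kcal/mol. At ωB97M-V/def2-TZVP the median reaction energy for this step's class would be about +14 kcal/mol in place of +1.1 kcal/mol.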